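Notes to self: one saddle point, several levels. The step as drawn: `C1CC1[N+:8](=[CH2:4])[O-:2].N#C/[CH:5]=[CH:7]/C#N>>N#C[C@H:5]1[CH2:4][N:8](C2CC2)[O:2][C@@H:7]1C#N`. In the left-hand molecule, N8 carries a cyclopropyl ring of three carbons, a double bond to the methylene carbon C4, and the oxygen O2. N8 bears the formal plus charge and O2 the formal minus charge. In the partner, C5 and C7 each carry one cyano group and one hydrogen, and the two cyano groups stand trans across the C5-C7 double bond. On the right-hand side, C4 is joined to C5 and O2 is joined to C7, while the cyano groups remain on C5 and C7 and the cyclopropyl ring remains on N8. Two bonds form, C4-C5 and O2-C7, and C4-N8 and C5-C7 each drop to a single bond.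

The step drawn here, read from left to right, is a 1,3-dipolar cycloaddition of a nitrone to an alkene.

Where do the geometries come from? The saddle point and the minima on both sides were optimised at B3LYP-D3(BJ)/def2-SVP, and every other level in these notes is a single point on those geometries. At the saddle point the reacting atoms form a ring of five atoms. Open questions: how high is this saddle point above the two separate molecules, what is the energy of the whole step, and by how much do those two numbers differ from level to level?

What follows is electronic energy at B3LYP-D3(BJ)/def2-SVP in the gas phase, with each barrier counted from the separated molecules, wherever nothing else is named. Start with the level of the geometries, where the step has a barrier of 2.5 kcal/mol at B3LYP-D3(BJ)/def2-SVP in the gas phase, in electronic energy, above the separated molecules. For the whole step, the calculation has a reaction energy of -25.5 kcal/mol at B3LYP-D3(BJ)/def2-SVP in the gas phase, in electronic energy, between the separate, relaxed molecules of the two sides.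

What do the same structures give at the next level? The step now has a barrier of 10.3 kcal/mol at B3LYP/def2-SVP//B3LYP-D3(BJ)/def2-SVP in the gas phase, in electronic energy, above the separated molecules. The whole step comes to a reaction energy of -18.7 kcal/mol at B3LYP/def2-SVP//B3LYP-D3(BJ)/def2-SVP in the gas phase, in electronic energy, between the separate, relaxed molecules of the two sides. Set against B3LYP-D3(BJ)/def2-SVP, B3LYP/def2-SVP//B3LYP-D3(BJ)/def2-SVP raises the barrier, counted from the separated molecules, by 7.8 kcal/mol; both barriers are in electronic energy in the gas phase.

And the next one along? The saddle point stands at a barrier of 9.5 kcal/mol at B3LYP/6-31G(d)//B3LYP-D3(BJ)/def2-SVP in the gas phase, in electronic energy, above the separated molecules. For the whole step there is a reaction energy of -20.5 kcal/mol at B3LYP/6-31G(d)//B3LYP-D3(BJ)/def2-SVP in the gas phase, in electronic energy, between the separate, relaxed molecules of the two sides. Set against B3LYP-D3(BJ)/def2-SVP, B3LYP/6-31G(d)//B3LYP-D3(BJ)/def2-SVP raises the barrier, counted from the separated molecules, by 7.0 kcal/mol; both barriers are in electronic energy in the gas phase.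

Last one. On the same structures, the step has a barrier of 6.9 kcal/mol at ωB97X-D/6-311+G(d,p)//B3LYP-D3(BJ)/def2-SVP in the gas phase, in electronic energy, above the separated molecules. The whole step comes to a reaction energy of -29.9 kcal/mol at ωB97X-D/6-311+G(d,p)//B3LYP-D3(BJ)/def2-SVP in the gas phase, in electronic energy, between the separate, relaxed molecules of the two sides. Set against B3LYP-D3(BJ)/def2-SVP, ωB97X-D/6-311+G(d,p)//B3LYP-D3(BJ)/def2-SVP raises the barrier, counted from the separated molecules, by 4.4 kcal/mol; both barriers are in electronic energy in the gas phase.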